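Bonds to settle, with the labels of `[CH:7]#[N+:1][NH-:4].COC[C:2](C(=O)OC)=[CH2:5]>>COC[C@:2]1(C(=O)OC)[CH:7]=[N:1][NH:4][CH2:5]1`: C7-C2 and N4-C5 are the two that form, and no drawn bond breaks outright. As drawn, from left to right, this step is a 1,3-dipolar cycloaddition of a nitrile imine to an alkene. The left side has two molecules. The nitrile imine is a three-atom chain of C7, N1 and N4: C7 carries one hydrogen and a triple bond to N1, N1 carries the formal positive charge, and N4 carries one hydrogen and the formal negative charge. The alkene has C2 double-bonded to C5. C5 is a terminal methylene, and C2 bears a methoxymethyl group and a methyl ester group. The right side is one molecule, a five-membered ring of three carbons and two adjacent nitrogens. Going round it: C2 to C7, C7 to N1, N1 to N4, N4 to C5, and C5 back to C2. C7-N1 drops to a double bond, and C2-C5 drops to a single bond. N1 and N4 carry no formal charge on this side. C2 has four carbon neighbours here, and the product is drawn with one configuration at that centre. All energies are electronic energies in the gas phase; by reaction energy is meant the difference between the separate, relaxed molecules of the two sides; the two levels differ in how the energy is computed, not in the structures: the geometries are those of B3LYP-D3(BJ)/def2-SVP. From B3LYP-D3(BJ)/def2-SVP to ωB97M-V/def2-TZVP this step's reaction energy goes from -61.6 kcal/mol to -66.7 kcal/mol: the reaction energy shifts by -5.1 kcal/mol. Within the class, over 323 counted steps, the shift has a median of -5.1 kcal/mol, eight of ten from -6.4 kcal/mol to -2.9 kcal/mol; this step, one of those counted, lies inside that span. Given a further step of the class, the reaction energy at ωB97M-V/def2-TZVP is estimated as the one at B3LYP-D3(BJ)/def2-SVP less 5.1 kcal/mol, allowing 2.2 kcal/mol, as far as that span reaches from the median; that margin is on the change of level alone. On this step -61.6 kcal/mol less 5.1 kcal/mol gives -66.7 kcal/mol, which is the value computed at ωB97M-V/def2-TZVP to the tenth.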